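Let us look at what we have on the board: `CCC[S:2][O:8][CH2:6][C:1]#[C:3]CC>>CCC[S@@:2]([C:3](CC)=[C:1]=[CH2:6])=[O:8]`. We start with the groups. On the left, S2 carries a propyl group and is bonded to O8. O8 sits on the methylene carbon C6, and C6 is joined to the alkyne carbon C1. The other alkyne carbon, C3, bears an ethyl group. On the right, S2 is bonded to C3 and O8, and the chain C3, C1, C6 is drawn as an allene. Reading across, we see that C3-S2 forms and C6-O8 breaks. C1-C6 rises to a double bond, O8-S2 rises to a double bond, and C3-C1 drops to a double bond. At the transition state, S2, O8, C6, C1 and C3 make up a ring of five atoms.

The step drawn here, read from left to right, is a [2,3]-sigmatropic rearrangement of a propargylic sulfenate to an allenyl sulfoxide.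

What should such a ring cost us? From the structures, one would expect good orbital overlap around it and an electron-rich sulfur. The forecaster reasoned that a weak breaking bond should make the climb easy. It reasoned that the linear alkyne would offer C3 readily to S2. The forecaster thought the strong sulfur-oxygen bond of the sulfoxide should release energy overall, and that the cost of turning an alkyne into an allene should blunt that release.

Now we fix our terms: the level is ωB97M-V/def2-TZVP//B3LYP-D3(BJ)/def2-SVP in the gas phase and the energies are given in electronic energy, unless something else is named; a barrier is counted from the reactant at its lowest located minimum. How high is the climb? The calculation gives a barrier in electronic energy above the reactant at its lowest located minimum at ωB97M-V/def2-TZVP//B3LYP-D3(BJ)/def2-SVP in the gas phase that comes to 24.0 kcal/mol. The blind forecast of 18.0 kcal/mol for the barrier in electronic energy above the reactant at its lowest located minimum at ωB97M-V/def2-TZVP//B3LYP-D3(BJ)/def2-SVP in the gas phase came out 6.0 kcal/mol too low.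

From where do we count it? Next we take the other starting point, which brings a barrier in electronic energy above the minimum at the reactant end of the path at ωB97M-V/def2-TZVP//B3LYP-D3(BJ)/def2-SVP in the gas phase that comes to 24.0 kcal/mol.

Now we hold the geometries still and change the method. With the saddle point and the minima on both sides kept as optimised at B3LYP-D3(BJ)/def2-SVP, the barrier in electronic energy above the reactant at its lowest located minimum in the gas phase comes to 23.0 kcal/mol at B3LYP-D3(BJ)/def2-SVP, 26.5 kcal/mol at M06-2X/def2-TZVP, 24.3 kcal/mol at ωB97X-D/def2-TZVP and 24.0 kcal/mol at ωB97M-V/def2-TZVP. Let us write the shifts beside that line. For the first of them, going from B3LYP-D3(BJ)/def2-SVP to M06-2X/def2-TZVP//B3LYP-D3(BJ)/def2-SVP, in electronic energy in the gas phase, raises the barrier, counted from the reactant at its lowest located minimum, by 3.5 kcal/mol. For the second, going from B3LYP-D3(BJ)/def2-SVP to ωB97X-D/def2-TZVP//B3LYP-D3(BJ)/def2-SVP, in electronic energy in the gas phase, raises the barrier, counted from the reactant at its lowest located minimum, by 1.3 kcal/mol.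

Where does the step lead? The path ends with a -0.3 kcal/mol reaction energy in electronic energy between the minima at the two ends of the path at ωB97M-V/def2-TZVP//B3LYP-D3(BJ)/def2-SVP in the gas phase. The geometry's method gives an 8.6 kcal/mol reaction energy in electronic energy between the minima at the two ends of the path at B3LYP-D3(BJ)/def2-SVP in the gas phase. The two sides show a -1.5 kcal/mol reaction energy in electronic energy between the separate, relaxed molecules of the two sides at ωB97M-V/def2-TZVP//B3LYP-D3(BJ)/def2-SVP in the gas phase. The blind forecast of -21.0 kcal/mol for the reaction energy in electronic energy between the separate, relaxed molecules of the two sides at ωB97M-V/def2-TZVP//B3LYP-D3(BJ)/def2-SVP in the gas phase came out 19.5 kcal/mol too low.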